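Student: What is the barrier of this step, and which number do I quote?

Tutor: Start from the drawing: `CC[C:3]#[N+:7][CH2-:5].CC[C:1]#[C:9]C>>CC[C:3]1=[N:7][CH2:5][C:9](C)=[C:1]1CC`. In the first molecule C3 carries an ethyl group, N7 next to it bears the positive charge, and C5 is a bare methylene end with the negative charge. In the second molecule C1 carries an ethyl group and C9 a methyl group. Two bonds form, C3-C1 and C5-C9. The product holds a five-membered ring with one nitrogen in it.

As drawn, from left to right, this step is a 1,3-dipolar cycloaddition of a nitrile ylide to an alkyne.

Here is what a forecaster reasoned from these structures. The forecaster reasoned that the bare methylene end would offer no group to spread the negative charge. It expected a very reactive dipole that would need little distortion. It reasoned that the alkyl groups on the alkyne would push the barrier up. The forecaster reasoned that the two new carbon-carbon bonds would outweigh the pi bonding given up. It expected the charge-separated dipole to be quenched and the new ring double bond to gain conjugation with the carbon-nitrogen double bond.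

Now the barrier itself, and first the convention for every figure: unless the sentence names something else, read every energy as electronic energy at ωB97M-V/def2-TZVP on geometries from B3LYP-D3(BJ)/def2-SVP in the gas phase and every barrier as measured from the separated molecules. The calculation arrives at a barrier that comes to 11.2 kcal/mol in electronic energy above the separated molecules at ωB97M-V/def2-TZVP//B3LYP-D3(BJ)/def2-SVP in the gas phase.

The blind forecast of 9.0 kcal/mol for the barrier in electronic energy above the separated molecules at ωB97M-V/def2-TZVP//B3LYP-D3(BJ)/def2-SVP in the gas phase came out 2.2 kcal/mol too low.

That is one number among several for the same saddle point. Zero-point energy is the vibrational energy that a molecule keeps even in its lowest state. With that term included, the step shows a barrier that comes to 12.0 kcal/mol in electronic energy with zero-point energy above the separated molecules at ωB97M-V/def2-TZVP//B3LYP-D3(BJ)/def2-SVP in the gas phase. Next comes enthalpy, with a barrier that comes to 11.7 kcal/mol in enthalpy above the separated molecules at ωB97M-V/def2-TZVP//B3LYP-D3(BJ)/def2-SVP in the gas phase. Free energy brings a barrier that comes to 24.0 kcal/mol in free energy (harmonic, 1 atm) above the separated molecules at ωB97M-V/def2-TZVP//B3LYP-D3(BJ)/def2-SVP in the gas phase. Seen as a shift, the barrier, counted from the separated molecules, rises by 12.8 kcal/mol when free energy (harmonic, 1 atm) takes the place of electronic energy at B3LYP-D3(BJ)/def2-SVP in the gas phase. A different treatment of the low modes yields a barrier that comes to 24.7 kcal/mol in free energy (low modes after Grimme, 1 atm) above the separated molecules at ωB97M-V/def2-TZVP//B3LYP-D3(BJ)/def2-SVP in the gas phase. A different standard state yields a barrier that comes to 22.1 kcal/mol in free energy (harmonic, 1 M) above the separated molecules at ωB97M-V/def2-TZVP//B3LYP-D3(BJ)/def2-SVP in the gas phase. With both changes the step shows a barrier that comes to 22.8 kcal/mol in free energy (low modes after Grimme, 1 M) above the separated molecules at ωB97M-V/def2-TZVP//B3LYP-D3(BJ)/def2-SVP in the gas phase.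

Now keep the geometries and change the level. One set of structures, the saddle point and the minima on both sides as optimised at B3LYP-D3(BJ)/def2-SVP, gives a barrier in electronic energy above the separated molecules in the gas phase of 8.7 kcal/mol at B3LYP-D3(BJ)/def2-SVP, 13.4 kcal/mol at B3LYP/6-31G(d), 7.0 kcal/mol at B3LYP-D3(BJ)/6-31G(d) and 11.2 kcal/mol at ωB97M-V/def2-TZVP. Two comparisons with the geometry's own level remain. With B3LYP-D3(BJ)/def2-SVP as the reference, B3LYP/6-31G(d)//B3LYP-D3(BJ)/def2-SVP gives a barrier, counted from the separated molecules, that is 4.7 kcal/mol higher, in electronic energy in the gas phase. With B3LYP-D3(BJ)/def2-SVP as the reference, B3LYP-D3(BJ)/6-31G(d)//B3LYP-D3(BJ)/def2-SVP gives a barrier, counted from the separated molecules, that is 1.7 kcal/mol lower, in electronic energy in the gas phase.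

Last comes the medium, with two continuum models for each of two solvents. Going from the gas phase to a conductor-like polarizable continuum model of acetonitrile at B3LYP-D3(BJ)/def2-SVP, in electronic energy, raises the barrier, counted from the separated molecules, by 1.9 kcal/mol. Going from the gas phase to the SMD (solvation model based on density) continuum model of acetonitrile at B3LYP-D3(BJ)/def2-SVP, in electronic energy, raises the barrier, counted from the separated molecules, by 2.4 kcal/mol. Going from the gas phase to a conductor-like polarizable continuum model of toluene at B3LYP-D3(BJ)/def2-SVP, in electronic energy, raises the barrier, counted from the separated molecules, by 1.1 kcal/mol. Going from the gas phase to the SMD (solvation model based on density) continuum model of toluene at B3LYP-D3(BJ)/def2-SVP, in electronic energy, raises the barrier, counted from the separated molecules, by 2.0 kcal/mol.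

That leaves where the step leads. The step has a -87.1 kcal/mol reaction energy in electronic energy between the minima at the two ends of the path at ωB97M-V/def2-TZVP//B3LYP-D3(BJ)/def2-SVP in the gas phase. It also has a -82.2 kcal/mol reaction energy in electronic energy between the minima at the two ends of the path at B3LYP-D3(BJ)/def2-SVP in the gas phase. The calculation reaches a -94.0 kcal/mol reaction energy in electronic energy between the separate, relaxed molecules of the two sides at ωB97M-V/def2-TZVP//B3LYP-D3(BJ)/def2-SVP in the gas phase.

The blind forecast of -78.0 kcal/mol for the reaction energy in electronic energy between the separate, relaxed molecules of the two sides at ωB97M-V/def2-TZVP//B3LYP-D3(BJ)/def2-SVP in the gas phase came out 16.0 kcal/mol too high.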